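`Br[C:6]#[N+:5][O-:9].CS(=O)(=O)/[N:4]=[CH:1]/C`

Bromine sits on C6 of the nitrile oxide `Br[C:6]#[N+:5][O-:9]`, and next to it N5 carries a formal positive charge and O9 a formal negative charge. In the imine `CS(=O)(=O)/[N:4]=[CH:1]/C`, a methylsulfonyl group sits on N4, and C1 carries a methyl group and one hydrogen. The reaction as drawn is `Br[C:6]#[N+:5][O-:9].CS(=O)(=O)/[N:4]=[CH:1]/C>>CS(=O)(=O)[N:4]1[C:6](Br)=[N:5][O:9][C@H:1]1C`. The step drawn here, read from left to right, is a 1,3-dipolar cycloaddition of a nitrile oxide to an imine. The two ends of the nitrile oxide are C6 and O9, and they meet the two atoms of the imine double bond. C6-N4 forms between the carbon with the bromine and the nitrogen with the sulfonyl group. O9-C1 forms between the oxygen and the carbon with the methyl group. N4-C1 drops to a single bond. C6-N5, a triple bond in the nitrile oxide, is drawn as a double bond in the product, and the two formal charges are gone. New in the product `C[C@@H:1]1[O:9][N:5]=[C:6](Br)[N:4]1S(C)(=O)=O` is a five-membered ring of C1, O9, N5, C6 and N4. C1 now bears oxygen, nitrogen, methyl and hydrogen and is a stereocentre, and N4 is bonded to two ring carbons as well as sulfur.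

The geometries come from B3LYP-D3(BJ)/def2-SVP; the barriers, electronic energies in the gas phase, count from the separated molecules. This step's barrier is 3.2 kcal/mol at B3LYP-D3(BJ)/def2-SVP and 7.3 kcal/mol at B3LYP-D3(BJ)/def2-TZVP: it moves by +4.1 kcal/mol. That move has a median of +3.1 kcal/mol in its class (76 steps computed alike) and runs from +2.1 kcal/mol to +4.2 kcal/mol in eight of ten: this step lies inside that span. Take the barrier at B3LYP-D3(BJ)/def2-SVP of a next step computed alike and add the median of its class; the barrier at B3LYP-D3(BJ)/def2-TZVP should lie within 1.1 kcal/mol of that: eight of ten or more of the counted steps lay inside. With nothing added this step's barriers at B3LYP-D3(BJ)/def2-SVP and at B3LYP-D3(BJ)/def2-TZVP lie 4.1 kcal/mol apart; the class's median added gives a sum of 6.3 kcal/mol, 1.0 kcal/mol away: within the allowance. This step is not among the 76 steps counted.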